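`C[CH:4]=[C:2]=O.COC(=O)OC[CH:5]=[O:6]>>COC(=O)OC[C@@H:5]1[C@H:4](C)[C:2](=O)[O:6]1`

`O=[C:2]=[CH:4]F.COC(=O)OC[CH:5]=[O:6]>>COC(=O)OC[C@@H:5]1[C@H:4](F)[C:2](=O)[O:6]1`

As drawn, from left to right, either reaction is a [2+2] cycloaddition of a ketene with a carbonyl compound to a beta-lactone.

The aldehyde is the same in the methyl member and the fluoro member. Its carbonyl carbon C5 is double-bonded to O6, and the methylene group on C5 carries a methyl carbonate. The other partner in each member is a ketene, with C2 in the middle, double-bonded to its own oxygen and to C4. The bond changes are the same in both members. Two bonds form: C4-C5 and C2-O6. C4-C2 drops to a single bond, and C5-O6 drops to a single bond. The oxygen on C2 stays a carbonyl oxygen. The one group that changes sits on C4: a methyl group in the methyl member, a fluorine atom in the fluoro member. C4 also holds one hydrogen and takes on a new bond. The changed group therefore stands directly on a reacting carbon. Each product has a four-membered lactone ring. Its ring atoms are C5, C4, C2 and O6, with a carbonyl on C2. C5 keeps the methylene and carbonate side chain, and C4 keeps its hydrogen and its methyl group or fluorine atom.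

A barrier means, for both members, the height above the separated molecules; a gap is called only where it is larger than 1.0 kcal/mol; every barrier below is an electronic energy at B3LYP-D3(BJ)/def2-SVP; the energies in both media rest on the geometries optimised in the gas phase. In the gas phase the barrier is 18.1 kcal/mol for the methyl member and 9.7 kcal/mol for the fluoro member: the two lie 8.4 kcal/mol apart, and the fluoro member has the lower barrier. The barriers in a conductor-like polarizable continuum model of toluene are 19.2 kcal/mol for the methyl member and 10.6 kcal/mol for the fluoro member, a gap of 8.6 kcal/mol with the fluoro member as the lower. The change from the gas phase to the conductor-like model of toluene moves the methyl member's barrier by +1.1 kcal/mol and the fluoro member's by +0.9 kcal/mol; the fluoro member's barrier less the methyl member's makes a gap of -8.4 kcal/mol before the change and of -8.6 kcal/mol after, a move of 0.2 kcal/mol. Among 458 counted pairs that 356 reactions of the class form, by size, the median move is 0.5 kcal/mol for a barrier and 0.3 kcal/mol for a gap, and eight gaps of ten move by 0.7 kcal/mol or less; where the gap is called in the gas phase, in 335 pairs, the order holds in the conductor-like model of toluene in 318, turns in none and is too close to call in 17; the count takes in this pair too. As for a further pair of this class, the estimate of the gap in the conductor-like model of toluene is the gap in the gas phase, to within 0.7 kcal/mol in eight cases of ten; a barrier by itself moves by 0.5 kcal/mol in the median, more than a gap (0.3 kcal/mol) but less than twice as far; these numbers are on the change of medium alone, not on how true the continuum model is. The gap of this pair moves by 0.2 kcal/mol, which lies within the 0.7 kcal/mol that covers eight cases of ten; the fluoro member has the lower barrier in the gas phase and in the conductor-like model of toluene alike: the order holds.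

How often such an estimate holds was counted on some computed cases of the class; for further cases it may hold less often.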